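How far along its path does the saddle point of this step lie, and where does that stand among steps of its kind?

Let us start from the reaction as drawn, `C/[CH:6]=[CH:5]/[CH2:8][CH2:9]/[CH:3]=[CH:7]/Cl>>C[C@H:6]([CH:5]=[CH2:8])[C@@H:7](Cl)[CH:3]=[CH2:9]`, and from what it carries at the reacting atoms. At one end of the reacting stretch, C6 bears a methyl group and one hydrogen. At the other end, C7 bears a chlorine atom and one hydrogen. Those two substituents are the only groups on the six carbons C6, C5, C8, C9, C3 and C7. C5 stands next to the methyl-bearing C6 and holds one hydrogen; C3 stands next to the chlorine-bearing C7 and also holds one hydrogen. C8 and C9 are plain methylene carbons, each with two hydrogens. Both double bonds of the reactant are drawn trans.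

As drawn, from left to right, this step is a Cope rearrangement.

Now follow the bonds. The reactant is an open chain of seven carbons, with C6-C5 and C3-C7 as its two double bonds and the single bond C8-C9 in the middle. The new bond C6-C7 forms between the two substituted carbons, so the methyl-bearing carbon and the chlorine-bearing carbon become neighbours. C8-C9 breaks, and the two methylene carbons part company. C5-C8 rises to a double bond, and so does C9-C3. C6-C5 drops to a single bond, and so does C3-C7.

The product carries its two double bonds at the two ends of a chain of six carbons, each as a vinyl group, with C8 and C9 now as the terminal methylene carbons. C6 holds the methyl group, one hydrogen, the vinyl group of C5 and C7. C7 holds the chlorine atom, one hydrogen, the vinyl group of C3 and C6. Both are stereocentres as drawn, and the reactant has none. Neither drawn molecule holds a ring. At the saddle point the reacting atoms form a ring of six atoms, a boat, running C6, C5, C8, C9, C3, C7 and back to C6.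

A bond's progress is the share made of its change in Wiberg bond order from end to end of the path; the energies, electronic, in the gas phase, at B3LYP-D3(BJ)/def2-SVP, count from the minimum at the reactant end of the path. This step's barrier is 40.7 kcal/mol and its reaction energy +0.9 kcal/mol. The saddle point has C6-C7 at 2.28 Å (bond order 0.37) and C8-C9 at 2.32 Å (bond order 0.33). The 509 steps of its class, computed alike, have a median of 49% for how far the two forming and breaking bonds have come at the saddle point, and eight of ten lie between 47% and 53%; here it is 52% on the mean: this step lies at the upper edge of that span, within a point of its end. Of these steps the half with a reaction energy of -2.0 kcal/mol or under has its saddle points at a median of 48%, the other half at 50%: in this class the bonds have come less far at the saddle points of the steps with the lower reaction energies; this step is of the half with the higher reaction energies. Three classes computed alike, in the order of their median reaction energies, each with that median and with the median of how far the bonds have come at its saddle points: 67 steps of the kind an allylboration of an aldehyde: -36.4 kcal/mol, 38%; 209 steps of the kind a four-electron ring opening of a 2H-oxete: -27.6 kcal/mol, 48%; this step's own class, 509 steps: -2.0 kcal/mol, 49%. On a next step of this step's class allow for 4 points to either side of the class's median: eight of ten or more of its steps lie within that; less far the lower that next step's reaction energy. This step's barrier is better taken from ωB97M-V/def2-TZVP, which on the same geometries gives 48.7 kcal/mol.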